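Which bonds have to be made and which broken in `COc1ccc([C:6]#[N+:8][N-:2]C)cc1.Br[C:1]#[CH:9]>>COc1ccc(-[c:6]2[n:8][n:2](C)[c:1](Br)[cH:9]2)cc1`? Two bonds form, C6-C9 and N2-C1, and none breaks.

The step drawn here, read from left to right, is a 1,3-dipolar cycloaddition of a nitrile imine to an alkyne.

What does the first molecule, `C[N-:2][N+:8]#[C:6]c1ccc(OC)cc1`, bring to the step? Look along its chain of three atoms, C6, N8 and N2. C6 carries a benzene ring with a methoxy group in the para position, and a triple bond joins C6 to N8. N8 bears the formal positive charge and is singly bonded to N2. N2 bears the formal negative charge and a methyl group.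

And the second molecule, `[CH:9]#[C:1]Br`? It is an alkyne of two carbons: a triple bond joins C1 and C9, C1 bears the bromine and C9 bears the hydrogen.

Which end of the chain goes to which end of the alkyne? The carbon end, C6, takes the hydrogen-bearing C9, and the nitrogen end, N2, takes the bromine-bearing C1. At the saddle point the reacting atoms form a ring of five atoms.

What do you find in the product, `COc1ccc(-[c:6]2[cH:9][c:1](Br)[n:2](C)[n:8]2)cc1`? The new bonds close a neutral five-membered ring with two neighbouring nitrogens and three carbons. On this ring C6 bears the methoxyphenyl group, N2 the methyl group, C1 the bromine and C9 the hydrogen, and N8 bears no substituent.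

Both barriers are electronic energies in the gas phase, counted from the complex of the two partners, on geometries from B3LYP-D3(BJ)/def2-SVP. At M06-2X/def2-TZVP this step's barrier is 10.5 kcal/mol, at ωB97M-V/def2-TZVP 9.2 kcal/mol: a move by -1.3 kcal/mol. For that change the class's median is -1.3 kcal/mol over 121 steps computed alike; eight of ten lie between -1.9 kcal/mol and -0.9 kcal/mol; this step lies inside that span. The barrier at ωB97M-V/def2-TZVP of a next step computed alike is estimated by its barrier at M06-2X/def2-TZVP with the class's median added, give or take 0.6 kcal/mol: it held in eight of ten or more of these steps. Taken as it is, this step's barrier at M06-2X/def2-TZVP misses the one at ωB97M-V/def2-TZVP by 1.3 kcal/mol; the sum comes to 9.2 kcal/mol with the median, 0.0 kcal/mol away: within the allowance. This step belongs to the 121 steps counted.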